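`C[C:1]1=[C:2](c2ccncc2)[CH2:3][C:8](=[O:5])[CH2:6]1>>C[C:1]([C:2](c1ccncc1)=[CH2:3])=[CH2:6].[C-:8]#[O+:5]`

`C[C:1]1=[C:2](C2CCCC2)[CH2:3][C:8](=[O:5])[CH2:6]1>>C[C:1]([C:2](C1CCCC1)=[CH2:3])=[CH2:6].[C-:8]#[O+:5]`

One class holds both reactions shown: taken from left to right as drawn, either one is a cheletropic loss of carbon monoxide from a cyclic ketone to a diene.

In both the 4-pyridyl member and the cyclopentyl member, the left-hand side is one molecule, a five-membered ring ketone, and the right-hand side is two molecules: an open-chain diene and carbon monoxide. In the ring, the ketone carbon C8, double-bonded to O5, stands between the methylene carbons C3 and C6, and C1, which carries a methyl group, is double-bonded to C2. On the right-hand side, C3-C8 and C6-C8 are gone, and C8 and O5 stand alone as carbon monoxide, where C8-O5 rises to a triple bond. C3-C2 and C1-C6 each rise to a double bond, and C2-C1 drops to a single bond, which makes C3 and C6 the two methylene ends of the diene. The one group that is changed sits on C2. The 4-pyridyl group is a six-membered ring with one nitrogen, joined through the carbon opposite that nitrogen; the cyclopentyl group is a saturated five-membered ring of carbons. On the left-hand side, this group is on an atom of the ring double bond, next to C3, which holds the bond to C8. On the right-hand side, it stays on C2, an inner carbon of the diene, and carbon monoxide carries no part of it.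

Lower means more negative or less positive, and a lower member is named only where the two differ by more than 1.0 kcal/mol; neither the level nor the medium changes: each number is a reaction energy at B3LYP-D3(BJ)/def2-SVP in the gas phase; reactants and products keep the structures optimised at B3LYP-D3(BJ)/def2-SVP, where their harmonic frequencies are computed as well; for both members the reaction energy is taken between the separate, relaxed molecules of the two sides, right-hand side less left-hand side; in the free energies the temperature is 298.15 K and each molecule is an ideal gas at 1 atm; two product molecules have more free motion than the one reactant had, and only the free energy counts that gain of entropy.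

In electronic energy the reaction energy of the 4-pyridyl member is 32.7 kcal/mol and that of the cyclopentyl member 32.9 kcal/mol: a difference of 0.2 kcal/mol, too close to call.

In free energy, 18.4 kcal/mol is computed as the reaction energy of the 4-pyridyl member, 19.6 kcal/mol as that of the cyclopentyl member: the 4-pyridyl member is lower in reaction energy by 1.2 kcal/mol.

On paper, the cyclopentyl member's reaction forwards and the 4-pyridyl member's backwards add up to an exchange, whose energy is the cyclopentyl member's reaction energy less the 4-pyridyl member's.

As the kind of energy changes, the 4-pyridyl member's reaction energy shifts by -14.3 kcal/mol, the cyclopentyl member's by -13.3 kcal/mol; with its sign, the difference is +0.2 kcal/mol before and +1.2 kcal/mol after the change, 1.0 kcal/mol apart.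

Within the class (320 counted pairs from 264 reactions), a pair's difference changes by a median of 0.3 kcal/mol, against 14.8 kcal/mol for a reaction energy alone, both as sizes; in eight pairs out of ten the change is 0.7 kcal/mol or less; of 192 pairs with a lower member in electronic energy, that member is still the lower in free energy in 163, the other one in none, and the call is too close in 29; this pair is one of the pairs counted for the class.

Given a further pair from this class, the difference in electronic energy is kept as the estimate in free energy, with 0.7 kcal/mol either way covering eight cases out of ten; in 163 of the 192 ranked pairs the lower member stays the same; for a single reaction energy the median shift is 14.8 kcal/mol: at least twice a difference's 0.3 kcal/mol; the accuracy of the harmonic treatment is not what these counts test.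

Held against that rule, this pair's difference changes by 1.0 kcal/mol, outside the rule's 0.7 kcal/mol; in electronic energy no lower member can be named, while in free energy the 4-pyridyl member lies lower.

How often such an estimate holds was counted on some computed cases of the class; for further cases it may hold less often.

B3LYP-D3(BJ)/def2-SVP puts the electronic reaction energies too high: on the same geometries ωB97M-V/def2-TZVP gives +26.6 kcal/mol for the 4-pyridyl member and +27.4 kcal/mol for the cyclopentyl member.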